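`CC[CH:2]=[N+:7]=[N-:3].c1coc([C:4]#[CH:9])n1`

Two bonds have to be made here, C2-C9 and N3-C4, and no bond has to break outright; you can read that off the reaction as drawn: `CC[CH:2]=[N+:7]=[N-:3].c1coc([C:4]#[CH:9])n1>>CC[C@@H:2]1[N:7]=[N:3][C:4](c2ncco2)=[CH:9]1`. As drawn, from left to right, this step is a 1,3-dipolar cycloaddition of a diazo compound to an alkyne.

Start with the diazo compound on the left. What does C2 carry? An ethyl group and one hydrogen, and it is double-bonded to N7. N7 bears the formal plus charge, and N3, at the end of the chain, bears the formal minus charge. Now the alkyne on the right. C9 is the terminal carbon with its hydrogen, and C4 carries the oxazole ring, joined through the ring carbon that stands between oxygen and nitrogen.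

Which end meets which? C2 joins C9, and N3 joins C4, so a ring closes through C2, N7, N3, C4 and C9. In the product as drawn, that ring has five members. What else has to give? C2-N7 drops to a single bond, and C9-C4 goes from triple to double. N7 and N3 are drawn doubly bonded on both sides of the arrow. You can also see that C2 ends up with four different neighbours: hydrogen, the ethyl group, N7 and C9.

You need two conventions for the walk along the path. Energies are given in electronic energy at B3LYP-D3(BJ)/def2-SVP in the gas phase, unless something else is named, and a barrier is counted from the complex of the two partners. The bond orders are of Wiberg's kind, in the IAO basis.

Now set off from the reactant end, and keep your eyes on C2 and C9, then on N3 and C4. At 24% of the stretch of the path in which the bonds change the electronic energy at B3LYP-D3(BJ)/def2-SVP in the gas phase is 13.4 kcal/mol above the complex of the two partners, with C2-C9 at 2.22 Å (bond order 0.28), N3-C4 at 2.57 Å (0.14).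

Where does the transition state lie? The transition state lies at 27% of the stretch of the path in which the bonds change. And how high is it? The climb comes out as a barrier in electronic energy above the complex of the two partners at B3LYP-D3(BJ)/def2-SVP in the gas phase that comes to 13.6 kcal/mol, next to a barrier in electronic energy above the complex of the two partners at ωB97M-V/def2-TZVP//B3LYP-D3(BJ)/def2-SVP in the gas phase that comes to 15.0 kcal/mol.

Which of C2-C9 and N3-C4 has come further at that saddle point? At the transition state, C2-C9 is further along than N3-C4. How far have the two of them come on average? The two forming bonds have made 24% of their change in bond order at the transition state, on average: by that measure (under 40% early, over 60% late) it is early; where it lies on the way, in per cent of the stretch, is another measure.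

Do the two new bonds change together, or one after the other? Along the path C2-C9 changes before N3-C4. Take each new bond on its own: C2-C9 reaches half of its change at 37% of the stretch of the path in which the bonds change, and N3-C4 reaches half of its change at 64% of that stretch. The path has a single stage.

Now turn back to the same four atoms, C2, C9, N3 and C4. At 98% of the stretch of the path in which the bonds change the electronic energy at B3LYP-D3(BJ)/def2-SVP in the gas phase is 40.6 kcal/mol below the complex of the two partners, with C2-C9 at 1.51 Å (bond order 1.01), N3-C4 at 1.56 Å (0.97).

The point at 98% of that stretch is not the path's end: its energy stands 12.3 kcal/mol above the minimum at the product end of the path. The step comes with a -52.9 kcal/mol reaction energy in electronic energy between the minima at the two ends of the path at B3LYP-D3(BJ)/def2-SVP in the gas phase.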